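`CO[C@@H:4]1[C:1](=O)[CH:2]=[C:7]1O[Si](C)(C)C>>CO/[CH:4]=[C:7](/O[Si](C)(C)C)[CH:2]=[C:1]=O`

`CO[C@@H:4]1[C:1](=O)[CH:2]=[C:7]1CC(C)C>>CO/[CH:4]=[C:7](/CC(C)C)[CH:2]=[C:1]=O`

One class holds both reactions shown: taken from left to right as drawn, either one is an electrocyclic ring opening of a cyclobutenone to a vinylketene.

Both reactions turn on the same four carbons: C1, C2, C7 and C4. On the left-hand side of each, these carbons form a four-membered ring, with C1 as the ketone carbon, a methoxy group on C4 and a double bond between C2 and C7. On the right-hand side of each stands an open chain, with a ketene at the C1 end and the methoxy-bearing C4 at the other end. The bond changes are common to both members. C1-C4 breaks, and that opens the ring. C2-C7 drops to a single bond. C7-C4 rises to a double bond. C1-C2 rises to a double bond, so C1 carries two double bonds on the right, one to C2 and one to its oxygen. The one group that is changed sits on C7. The trimethylsiloxy member has an oxygen there, carrying the trimethylsilyl group; the isobutyl member has the isobutyl group, joined through its methylene carbon. On both sides of each reaction this group stands directly on C7, an atom whose bonds change, between C2 and C4.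

Either member's reaction energy is a difference between the reactant and the product, each at its lowest located minimum: right-hand side less left-hand side; lower means further towards the negative; at 1.0 kcal/mol or less apart, two reaction energies are too close to call; what is compared throughout is the electronic reaction energy at B3LYP-D3(BJ)/def2-SVP; reactants and products keep their gas-phase structures, and the solvent model is applied to these in a single-point calculation.

In the gas phase the trimethylsiloxy member shows a reaction energy of 3.7 kcal/mol, the isobutyl member one of -4.8 kcal/mol: the isobutyl member is lower in reaction energy by 8.5 kcal/mol.

The trimethylsiloxy member has a reaction energy of 5.5 kcal/mol in a conductor-like polarizable continuum model of acetonitrile, the isobutyl member one of -3.4 kcal/mol, so that the isobutyl member lies 8.9 kcal/mol lower.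

Run the isobutyl member's reaction forwards and the trimethylsiloxy member's backwards, on paper: the energy of that exchange is the isobutyl member's reaction energy less the trimethylsiloxy member's.

The trimethylsiloxy member's reaction energy shifts by +1.8 kcal/mol between the gas phase and the conductor-like model of acetonitrile; the isobutyl member's shifts by +1.4 kcal/mol; with its sign, the difference is -8.5 kcal/mol before and -8.9 kcal/mol after the change, 0.4 kcal/mol apart.

In this class, where 275 pairs of 256 reactions are counted, 0.5 kcal/mol is the median size of a difference's change, 1.8 kcal/mol that of a reaction energy's shift; in eight pairs out of ten the change is 1.0 kcal/mol or less; for the 198 pairs that can be ranked in the gas phase, the ranking in the conductor-like model of acetonitrile is the same in 184, reversed in none and too close to call in 14; this pair is one of the pairs counted for the class.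

On a further pair from this class, carry the difference in the gas phase over unchanged; eight times out of ten the difference in the conductor-like model of acetonitrile lies within 1.0 kcal/mol of that; the lower member stays the lower in 184 of 198 pairs that can be ranked; a difference changes by 0.5 kcal/mol in the median, a reaction energy on its own shifts by 1.8 kcal/mol: at least twice as much; the counts compare one setting with the other and give no verdict on the continuum model.

For this pair the rule is off by 0.4 kcal/mol, a miss within the 1.0 kcal/mol that covers eight pairs in ten; and the isobutyl member keeps the lower reaction energy from the gas phase to the conductor-like model of acetonitrile.

How often such an estimate holds was counted on some computed cases of the class; for further cases it may hold less often.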